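`CO[C:7](=[CH2:8])[N-:4][N+:2]#[C:5]C(C)C`

One bond has to be made, C5-C8, and none has to be broken, if the drawing `CO[C:7](=[CH2:8])[N-:4][N+:2]#[C:5]C(C)C>>CO[C:7]1=[N:4][N:2]=[C:5](C(C)C)[CH2:8]1` is to be taken at its word. Take nothing on trust and read the atoms one by one. On the left, C7 carries the methoxy group, a double bond to the methylene end C8 and a single bond to N4, which bears the formal negative charge. N2 bears the formal positive charge and is drawn with a triple bond to C5, and C5 carries the isopropyl group. The molecule on the right is drawn with a five-membered ring. C7-C8 drops to a single bond. N4-C7 rises to a double bond. C5-N2, drawn triple on the left, is drawn double on the right. N4-N2 is drawn single on both sides.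

As drawn, from left to right, this step is a 1,5-electrocyclisation of an N-vinyl nitrile imine.

A name settles nothing about the path: the drawing gives no energy, and it gives no distance between C5 and C8 along the way. That path has to be followed from the reactant end to the product end. For the energies, unless something else is named, barriers are counted from the minimum at the reactant end of the path and given in electronic energy, in the gas phase, at B3LYP-D3(BJ)/def2-SVP. For the bonds, bond orders are Wiberg bond orders in the IAO basis and charges are IAO charges. The path runs in one stage.

Where does the transition state lie? The transition state comes at 25% of the stretch of the path in which the bonds change. How far apart do C5 and C8 stand at that point, and how high is the energy? Once 25% of the stretch of the path in which the bonds change lies behind, the electronic energy at B3LYP-D3(BJ)/def2-SVP in the gas phase has come to 13.6 kcal/mol above the minimum at the reactant end of the path; C5-C8 measures 2.49 Å (bond order 0.29). What is the barrier itself? The computed climb comes out as a 13.6 kcal/mol barrier at B3LYP-D3(BJ)/def2-SVP in the gas phase, in electronic energy, above the minimum at the reactant end of the path, and right beside it stands an 11.3 kcal/mol barrier at ωB97M-V/def2-TZVP//B3LYP-D3(BJ)/def2-SVP in the gas phase, in electronic energy, above the minimum at the reactant end of the path. How far has the bond change come at the transition state? Judged by how far the bond change has come at the transition state, 23% (under 40% early, over 60% late), the transition state is early; the per cent of the stretch says where it lies on the way, which is another measure.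

And C5-C8, the one new bond: at what stage of the stretch does it pass the midpoint of its change? C5-C8 has made half of its change by 47% of the stretch of the path in which the bonds change. How long is C5-C8 towards the close of the stretch, and where does the energy stand by then? Once 99% of the stretch of the path in which the bonds change lies behind, the electronic energy at B3LYP-D3(BJ)/def2-SVP in the gas phase has come to 30.7 kcal/mol below the minimum at the reactant end of the path; C5-C8 measures 1.66 Å (bond order 0.95).

Careful: the point at 99% of that stretch is not the path's end: its energy stands 13.7 kcal/mol above the minimum at the product end of the path. The calculation gives a reaction energy of -44.4 kcal/mol at B3LYP-D3(BJ)/def2-SVP in the gas phase, in electronic energy, between the minima at the two ends of the path. This step's reaction energy is better taken from ωB97M-V/def2-TZVP, which on the same geometries gives -55.1 kcal/mol.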